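A: Start with the molecule as drawn, `[H]/N=[N:6]/C=[C:3](/C)[CH:2]=C`. C3 is an alkene carbon that carries a methyl group and the vinyl group whose inner carbon is C2. One methine carbon separates C3 from N6, and N6 is doubly bonded to a second nitrogen that bears a hydrogen.

B: And the product?

A: `[H]/N=[N+:6](/C=[C-:3]/C)[CH:2]=C`. The vinyl group now sits on N6. N6 is drawn with a positive formal charge and C3 with a negative one. So C2-N6 forms and C3-C2 breaks, and nothing else on the list changes.

B: What would one say from the drawings alone?

A: The forecaster reasoned that a product with separated charges should lie high above the neutral starting molecule. From this it expected a transition state that comes late. The forecaster argued that the lone pair on N6 would attack C2, and that it would push charge toward C3. It thought that cutting the carbon-carbon bond unaided would leave an ion pair of vinyl fragments, which it judged to be the worse option. It therefore expected the new bond to nitrogen to change ahead of the old bond to carbon, and it expected a path in two stages over a single saddle point. The forecaster pictured poor overlap across the four atoms involved and expected the barrier to exceed that of common pericyclic shifts.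

B: Then walk the path. What are the conventions?

A: For the energies, what follows is electronic energy at B3LYP-D3(BJ)/def2-SVP in the gas phase wherever nothing else is named, with each barrier counted from the minimum at the reactant end of the path. For the bonds, by bond order is meant the Wiberg bond order in the IAO basis, by charge the IAO charge.

B: Pick a point on the way up and show me both contacts of C2.

A: 25% into the stretch of the path in which the bonds change, the electronic energy at B3LYP-D3(BJ)/def2-SVP in the gas phase stands at 37.9 kcal/mol above the minimum at the reactant end of the path; C2-N6 is 2.09 Å long (bond order 0.14), C3-C2 is 1.55 Å long (0.98).

B: Next I want the top of the profile, with the same two distances.

A: 63% into that stretch the energy stands at 74.8 kcal/mol; C2-N6 is 1.54 Å long (bond order 0.81), C3-C2 is 2.02 Å long (0.46).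

B: Is that point the saddle?

A: Yes, the transition state lies at 63% of the stretch of the path in which the bonds change. On its position, the blind forecast that the transition state would be late holds: judged by how far the bond changes have come, the transition state is late.

B: Which of the two bonds has come further there?

A: C2-N6 is further along than C3-C2 at the transition state.

B: That speaks of one point only. What about the sequence over the whole path?

A: The blind forecast that C2-N6 would change before C3-C2 along the path has the numbers leaning its way: they put C2-N6 ahead, though not by enough on every measure for a firm call.

B: How many stages does the profile have?

A: The forecast that the path would run in two stages does not hold: the path runs in one stage.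

B: Now the height itself.

A: The climb from the starting molecule to the saddle comes out as a 74.8 kcal/mol barrier in electronic energy above the minimum at the reactant end of the path at B3LYP-D3(BJ)/def2-SVP in the gas phase. A single-point energy on the same geometries yields a 77.5 kcal/mol barrier in electronic energy above the minimum at the reactant end of the path at ωB97M-V/def2-TZVP//B3LYP-D3(BJ)/def2-SVP in the gas phase.

B: And the number put forward from the structures?

A: As to the height, the blind forecast of 58.0 kcal/mol for the barrier in electronic energy above the minimum at the reactant end of the path at B3LYP-D3(BJ)/def2-SVP in the gas phase lies 16.8 kcal/mol under the calculated value.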